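The forecaster had before it only the drawn structures, the list of bonds that change, the method and the question. It had no energy, no length and no geometry from any calculation. The whole step is `[H]/N=[CH:8]/[NH2:6].N[CH:4]=[CH2:2]>>[H]/N=[CH:8]/[CH2:2][CH:4](N)[NH2:6]`, and partner A is `[H]/N=[CH:8]/[NH2:6]`, which bears N6 and C8, and partner B is `[CH2:2]=[CH:4]N`, which bears C2 and C4.

What do the drawings alone say? In partner A the amino nitrogen N6 sits on C8, and C8 also carries the imine double bond. In partner B the methylene end C2 is doubly bonded to C4, and C4 bears an amino group. In the product C8 is joined to C2, and N6 has moved over to C4. Two bonds form, C8-C2 and N6-C4, and N6-C8 breaks. The reacting atoms N6, C8, C2 and C4 close a ring of four atoms at the transition state.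

How did the forecast go from there to its guesses? The forecaster reasoned that a transfer through four centres is geometrically awkward and that the product offers no gain to offset this. It expected the intrinsic cost to be raised by that. The forecaster thought the amino group on C4 would push electron density toward C2, so that C2 could start bonding to C8 ahead of the rest. It expected positive charge to develop on C4 and to be steadied by that same amino group, which should then draw N6 across. The forecaster pictured the carbon-carbon contact as still stretched beyond a normal bond, and it pictured N6-C8 as lengthened but still in place. The forecaster judged that carbon-carbon formation would stand about midway, so it guessed a central transition state. For the barrier, the forecaster weighed the awkward geometry against the stabilisation it expected from the two amino groups.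

Where does the new carbon-carbon bond stand at the saddle point? The optimised structure has C8-C2 measuring 1.67 Å at the transition state, against C8-C2 measuring 1.50 Å at the product end of the path. The blind forecast of 2.05 Å for C8-C2 at the transition state was 0.38 Å too long.

How long has the departing bond become? The path begins with N6-C8 measuring 1.36 Å at the reactant end of the path, and the saddle point shows N6-C8 measuring 1.53 Å at the transition state. On this length, the forecast of 1.70 Å for N6-C8 was 0.17 Å too long.

And the bond by which N6 arrives at its new carbon? Here N6-C4 at the transition state, 1.94 Å, is longer than N6-C8, 1.53 Å.

How far has each bond come in terms of bond order? One convention is needed: bond orders are Wiberg bond orders in the IAO basis and charges are IAO charges, at B3LYP-D3(BJ)/def2-SVP. By that count C8-C2 has covered 76% of the way to its product bond order at the transition state, while N6-C4 has covered 47% of the way to its product bond order and N6-C8 has covered 33% of the way to its product bond order. On average the three forming and breaking bonds stand at 52% of their change in bond order. As to the position of the saddle point along the path, the blind forecast that the transition state would be central holds: the transition state is central.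

What does it cost to bring the two molecules into this shape? For the energies, unless something else is named, an energy here is an electronic energy at M06-2X/def2-TZVP on geometries from B3LYP-D3(BJ)/def2-SVP in the gas phase, and a barrier is counted from the complex of the two partners. The analysis of the two fragments finds that the electronic distortion energy of partner A at B3LYP-D3(BJ)/def2-SVP in the gas phase, 43.5 kcal/mol, is larger than that of partner B, 25.9 kcal/mol. Between the fragments the calculation gives an electronic interaction energy of -17.0 kcal/mol between the two distorted partners at the transition state at B3LYP-D3(BJ)/def2-SVP in the gas phase. The 43.5 kcal/mol of electronic energy to distort partner A, the 25.9 kcal/mol of electronic energy to distort partner B and the electronic interaction energy of -17.0 kcal/mol between them add up to the barrier of 52.4 kcal/mol in electronic energy above the separated molecules at B3LYP-D3(BJ)/def2-SVP in the gas phase.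

How high is the barrier from the complex, the quantity that was asked for? The saddle point stands at a barrier in electronic energy above the complex of the two partners at M06-2X/def2-TZVP//B3LYP-D3(BJ)/def2-SVP in the gas phase that comes to 64.4 kcal/mol. The blind forecast of 38.0 kcal/mol for the barrier in electronic energy above the complex of the two partners at M06-2X/def2-TZVP//B3LYP-D3(BJ)/def2-SVP in the gas phase was 26.4 kcal/mol too low.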